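Which bonds does this bicyclic adduct lose, and what stands on each side once carbon dioxide has gone?

The groups around the reacting atoms can be read straight off the drawing: `C[C:2]1=[C:5](C=O)[C@@H:7]2[CH:8]=[CH:10][C@H:1]1[C:11](=O)[O:6]2>>O=[C:11]=[O:6].C[c:2]1[cH:1][cH:10][cH:8][cH:7][c:5]1C=O`. As drawn, from left to right, this step is a retro-Diels-Alder loss of carbon dioxide from the bicyclic adduct of a 2-pyrone and an alkyne.

On the left stands one molecule, a bicycle with C1 and C7 as its bridgeheads, each carrying one hydrogen. Three bridges of two atoms join them: C2 and C5, doubly bonded; C10 and C8, doubly bonded; and the ester link O6-C11, where C11 also carries a carbonyl oxygen. C1 is bonded to the carbonyl carbon C11, and C7 to the ring oxygen O6. Beside C1, C2 bears a methyl group; beside C7, C5 bears a formyl group. C10 and C8 each carry one hydrogen. On the right stand two molecules. One is carbon dioxide, built from C11, O6 and the carbonyl oxygen. The other is a benzene ring of C1, C2, C5, C7, C8 and C10, with its methyl and formyl groups on neighbouring ring atoms. C1-C11 is gone, and C7-O6 is gone. No pair of atoms is newly joined. O6-C11 rises to a double bond. C1-C2, C1-C10, C8-C7 and C7-C5, drawn single on the left, gain double-bond character as bonds of the benzene ring, and C2-C5 and C10-C8, drawn double on the left, become bonds of that ring too.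

By reaction energy is meant the difference between the separate, relaxed molecules of the two sides; electronic energies in the gas phase are used throughout; one set of geometries, optimised at B3LYP-D3(BJ)/def2-SVP, serves both levels. The reaction energy of this step is -43.8 kcal/mol at M06-2X/def2-TZVP, -41.4 kcal/mol at ωB97M-V/def2-TZVP: the reaction energy shifts by +2.4 kcal/mol. Within the class, over 367 counted steps, the same change of level shifts the reaction energy by +2.7 kcal/mol in the median, by +2.4 kcal/mol to +3.2 kcal/mol in eight of ten; this step is among those counted and lies at the lower end of that span. Given a further step of the class, add 2.7 kcal/mol to its reaction energy at M06-2X/def2-TZVP to estimate the one at ωB97M-V/def2-TZVP; 0.5 kcal/mol is the margin, as far as that span reaches from the median; what the margin covers is the shift's spread among the counted steps, not the error of either level. For this step the rule yields -43.8 kcal/mol plus 2.7 kcal/mol, that is -41.1 kcal/mol; the calculation at ωB97M-V/def2-TZVP has -41.4 kcal/mol; the difference, 0.3 kcal/mol, is inside the margin.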